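What do you see at the reacting atoms of this drawing? `CC1(C2OCCO2)CC[C:2](=[O+:4][O-:6])CC1>>CC1(C2OCCO2)CC[C:2]2(CC1)[O:4][O:6]2`

As drawn, from left to right, this step is a closure of a carbonyl oxide to a dioxirane.

Start on the left, where you have one neutral molecule built on a six-membered carbocycle. One ring carbon, C2, carries a chain of two oxygens outside the ring: C2 is double-bonded to O4, and O4 is single-bonded to O6. Which atoms carry the formal charges? O4 has the plus and O6 has the minus. The substituents stand across the ring from C2: the opposite carbon carries a methyl group and a dioxolane ring, attached through the carbon between that ring's two oxygens.

Now look to the right, where you again have one neutral molecule, this time with no formal charges at all. It is a spiro compound: a three-membered ring of one carbon and two oxygens shares a single atom with the six-membered carbocycle. Which atom is shared? It is C2, now bonded to both O4 and O6.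

What is new on the product side? C2-O6 forms, and it is the one new bond in the drawing. And what is gone? No bond breaks as drawn. C2-O4 drops to a single bond.

Each reaction energy is the difference between the reactant and the product, each at its lowest located minimum: what the product side has, less what the reactant side has; throughout this class one molecule becomes another; the geometries, the harmonic frequencies and the energies all come from one level, B3LYP-D3(BJ)/def2-SVP in the gas phase; 298.15 K, every species an ideal gas at 1 atm; the entropy term means minus the temperature times the entropy of the product side less that of the reactant side, so lost entropy shows as a plus. In electronic energy the reaction energy is -21.0 kcal/mol, in free energy -19.3 kcal/mol: this step's correction comes to +1.7 kcal/mol. The number of molecules stays the same, so translation and nearly all rotation carry over: the entropy term alone comes to +1.1 kcal/mol; beside the entropy term stands +0.6 kcal/mol of zero-point energy and thermal enthalpy. For the 17,607 computed steps of whatever class in which one molecule becomes another, the largest with 26 non-hydrogen atoms, the corrections centre on a median of +0.1 kcal/mol, with four in five between -1.6 kcal/mol and +3.1 kcal/mol; where no class is known, the rule by the count of molecules adds nothing to the electronic reaction energy; keep a margin of 3.0 kcal/mol. In this class by itself 32 steps are counted: a median correction of +1.1 kcal/mol, with four in five from +0.3 kcal/mol to +1.6 kcal/mol; this step's own correction lies over that range. For a further step of the class: add 1.1 kcal/mol to its electronic reaction energy to obtain the one in free energy; margin 0.8 kcal/mol (how far that range reaches from its median: at least four in five of the counted steps stay within that margin); what the margin covers is the correction's spread, not the error of a reaction energy; this class's margin exceeds half of its median correction (0.8 kcal/mol against 1.1 kcal/mol): four in five counted steps are corrected the same way, by anything from +0.3 kcal/mol to +1.6 kcal/mol, so the class's rule gives the sign rather than the amount. Worked on this step, the rule by the count of molecules keeps -21.0 kcal/mol; the calculation has -19.3 kcal/mol; the two lie 1.7 kcal/mol apart, inside the count's margin of 3.0 kcal/mol. The class's rule, worked likewise: -21.0 kcal/mol plus 1.1 kcal/mol gives -19.9 kcal/mol, and that lies 0.6 kcal/mol from the computed -19.3 kcal/mol, inside the class's margin of 0.8 kcal/mol; of the two the class's rule lands nearer; since the class's margin is the longer side of the class's range, a step beyond the end nearer the median can still lie inside that margin.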